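Every path in this case starts from the same two molecules: the diene `C/[CH:4]=[CH:3]/[CH:8]=[CH:5]/Cl` and the aldehyde `CCC[CH:6]=[O:2]`. In the diene, C4 bears the methyl group and C5 bears the chlorine, with C3 and C8 between them. In the aldehyde, C6 carries the propyl group and is double-bonded to O2. Both ends of the diene can bond to either end of the carbonyl group, and four paths lead from this pair to a six-membered ring containing one oxygen.

The paths differ in two ways. One is the pairing of the ends. Path 3, drawn as `C/[CH:4]=[CH:3]/[CH:8]=[CH:5]/Cl.CCC[CH:6]=[O:2]>>CCC[C@@H:6]1[C@H:5](Cl)[CH:8]=[CH:3][C@H:4](C)[O:2]1`, forms C5-C6 and C4-O2, and path 4 forms the same two bonds. Path 1, drawn as `C/[CH:4]=[CH:3]/[CH:8]=[CH:5]/Cl.CCC[CH:6]=[O:2]>>CCC[C@H:6]1[C@@H:4](C)[CH:3]=[CH:8][C@@H:5](Cl)[O:2]1`, forms C4-C6 and C5-O2, and path 2 forms this same pair. The products show what the pairing does to the ring. In `CCC[C@H:6]1[O:2][C@@H:4](C)[CH:3]=[CH:8][C@H:5]1Cl`, from path 3, and in `CCC[C@@H:6]1[O:2][C@@H:4](C)[CH:3]=[CH:8][C@H:5]1Cl`, from path 4, the chlorine stands on C5, bonded to C6, and the methyl group stands on C4, bonded to O2. In `CCC[C@@H:6]1[O:2][C@H:5](Cl)[CH:8]=[CH:3][C@@H:4]1C`, from path 1, and in `CCC[C@@H:6]1[O:2][C@@H:5](Cl)[CH:8]=[CH:3][C@H:4]1C`, from path 2, the two groups have changed places in relation to the oxygen: the chlorine stands on C5, bonded to O2, and the methyl group stands on C4, bonded to C6.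

The other difference is one of name. With the propyl group as reference, path 3 and path 1 are endo, while path 4 and path 2 are exo. All four share the remaining changes as drawn: C6-O2 drops to a single bond, C3-C8 rises to a double bond, and C3-C4 and C5-C8 drop to single bonds. At each transition state the reacting atoms form a ring of six atoms.

Two questions stay open: which pairing and which name go with the lowest barrier, and what the four transition states look like. For the description of these structures, by bond order is meant the Wiberg bond order in the IAO basis, by charge the IAO charge, at B3LYP-D3(BJ)/def2-SVP.

Take path 3, where C5 meets C6 and C4 meets O2. The optimised structure has C5-C6 at 2.04 Å and C4-O2 at 2.02 Å at the transition state of path 3. Across the carbon-carbon contact, the calculation places -0.16 e on C5 and 0.18 e on C6.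

Path 4 has the same contacts under the exo name. Its optimised structure has C5-C6 at 2.08 Å and C4-O2 at 2.00 Å at the transition state of path 4. The two carbons of that contact carry -0.17 e on C5 and 0.17 e on C6.

Path 1 changes the pairing and keeps the endo name. Here the calculation locates C4-C6 at 2.01 Å and C5-O2 at 2.02 Å at the transition state of path 1. The carbons in contact carry -0.13 e on C4 and 0.17 e on C6.

Path 2 has this pairing under the exo name. Its saddle point shows C4-C6 at 2.08 Å and C5-O2 at 1.98 Å at the transition state of path 2. On the two carbons in contact stand -0.14 e on C4 and 0.15 e on C6.

Now the energies of these four structures: here the level is ωB97M-V/def2-TZVP//B3LYP-D3(BJ)/def2-SVP in the gas phase, energies are told in electronic energy and a barrier is measured from the separated molecules, save where something else is named. How high does each barrier stand above the common zero? In rising order of the barrier in electronic energy above the separated molecules at ωB97M-V/def2-TZVP//B3LYP-D3(BJ)/def2-SVP in the gas phase: path 3, 23.4 kcal/mol; path 4, 24.8 kcal/mol; path 1, 26.3 kcal/mol; path 2, 28.8 kcal/mol.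

For the endo and exo paths that share C5-C6 and C4-O2, path 3 is favoured over path 4, of the paths computed. In figures, the barrier in electronic energy above the separated molecules at ωB97M-V/def2-TZVP//B3LYP-D3(BJ)/def2-SVP in the gas phase of path 4 lies 1.4 kcal/mol above that of path 3. Path 1 shares the endo name with path 3 and differs in the pairing, and the barrier in electronic energy above the separated molecules at ωB97M-V/def2-TZVP//B3LYP-D3(BJ)/def2-SVP in the gas phase of path 1 lies 2.9 kcal/mol above that of path 3. Path 2 differs from path 3 in both respects, and the barrier in electronic energy above the separated molecules at ωB97M-V/def2-TZVP//B3LYP-D3(BJ)/def2-SVP in the gas phase of path 2 lies 5.4 kcal/mol above that of path 3.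

Where do the saddle points stand along their paths? The transition state is central in all four paths. Which new bond has come further in path 1? C4-C6 is further along than C5-O2 at the transition state of path 1.

What of the products? In rising order of the reaction energy in electronic energy between the separate, relaxed molecules of the two sides at ωB97M-V/def2-TZVP//B3LYP-D3(BJ)/def2-SVP in the gas phase: path 2, -30.4 kcal/mol; path 3, -28.2 kcal/mol, and path 4, -28.0 kcal/mol, and path 1, -27.3 kcal/mol, about the same.

Beside the gap between the endo and exo paths stand, from the level of the geometries, an 18.6 kcal/mol barrier in electronic energy above the separated molecules at B3LYP-D3(BJ)/def2-SVP in the gas phase on path 3 and a 19.8 kcal/mol barrier in electronic energy above the separated molecules at B3LYP-D3(BJ)/def2-SVP in the gas phase on path 4.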